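Two bonds change in `c1ccc(-c2c(C(N(CCO)CC)=O)cc3n2[n:4]ccc3)cc1C.[CH3:3][Br:6]>>c1c(c(-c2cc(C)ccc2)n2c1ccc[n+:4]2[CH3:3])C(N(CCO)CC)=O.[Br-:6]`: N4-C3 forms and C3-Br6 breaks. In kind, the step is an SN2 attack on an alkyl halide by a pyridine-type ring nitrogen.

On the bromomethane side the drawing is plain: C3 carries three hydrogens and the bromine, and nothing else. The substrate has a fused pair of rings, one of five atoms and one of six, sharing a carbon and a nitrogen. N4 is bonded to that shared nitrogen and to a ring carbon bearing a hydrogen. The shared nitrogen is bonded in turn to the ring carbon that carries the methyl-substituted phenyl ring, and the next carbon round carries the amide group, with ethyl and hydroxyethyl on its nitrogen. In the product N4 bears the new methyl group and a formal positive charge, and the bromine has left as bromide.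

Some questions come out of that drawing. How close are N4 and C3 at the saddle, and how stretched is C3-Br6? Do the three reacting atoms line up? Which partner gives up charge? And how high does the barrier lie?

The lengths to measure against are C3-Br6 at 1.94 Å at the path's reactant end and N4-C3 at 1.49 Å at the end of the path. The optimised structure shows 1.87 Å for N4-C3 and 2.57 Å for C3-Br6 in the transition structure. On the line-up of the three atoms, the same structure has N4-C3-Br6 at 177° at the transition state.

Lengths alone leave open how much bonding each contact carries. On the next numbers, charges and Wiberg bond orders were computed with GFN2-xTB. The two contacts come out with a bond order of 0.47 for N4-C3 in the transition state and a bond order of 0.46 for C3-Br6. As for the charge between the partners, the substrate has given up charge at the transition state, and the bromomethane has taken up charge at the transition state.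

Now the energy. Behind both energies and geometries stands OrbMol v2, a neural network potential. Here, counting starts at the isolated molecules, in gas-phase electronic energy, where nothing else is named. For this step the calculation arrives at a barrier of 35.4 kcal/mol. A single starting conformer underlies the barrier. The potential aims to copy ωB97M-V with def2-TZVPD.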